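`O=[C:9]=[CH:2]Cl.C[C:3]1=[CH:8]C1>>C[C@:3]12C[C@H:8]1[C@H:2](Cl)[C:9]2=O`

`O=[C:9]=[CH:2]F.C[C:3]1=[CH:8]C1>>C[C@:3]12C[C@H:8]1[C@H:2](F)[C:9]2=O`

The pair shown is made of two reactions of a single class: from left to right as drawn, a [2+2] cycloaddition of a ketene with an alkene to a cyclobutanone each time.

One swap separates the two drawings: chlorine on C2 in the chloro member, fluorine on C2 in the fluoro member. Left-hand side of each: two molecules. One is the ketene, with C2 double-bonded to C9 and C9 double-bonded to oxygen. The other is a three-membered carbon ring with a C3-C8 double bond and a methyl group on C3. Right-hand side of each: one molecule, a bicyclic ketone, with the four-membered ring C2, C8, C3, C9 sharing C3-C8 with the three-membered ring. New on the right: C2-C8 and C9-C3. C2-C9 drops to a single bond, and C3-C8 drops to a single bond. No pair of atoms loses its bond outright. The halogen stays on C2 on both sides, directly on an atom whose bonds change.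

Reaction energies are ranked with their signs, the more negative being the lower, and not ranked at 1.0 kcal/mol or less apart; for both members the reaction energy is taken between the separate, relaxed molecules of the two sides, right-hand side less left-hand side; the level B3LYP-D3(BJ)/def2-SVP and electronic energy are common to the four reaction energies; the four numbers rest on the structures optimised in the gas phase.

In the gas phase the chloro member shows a reaction energy of -58.4 kcal/mol, the fluoro member one of -65.0 kcal/mol: the fluoro member is lower in reaction energy by 6.6 kcal/mol.

The reaction energies in a conductor-like polarizable continuum model of toluene are -59.6 kcal/mol (the chloro member) and -66.1 kcal/mol (the fluoro member): the fluoro member is lower in reaction energy by 6.5 kcal/mol.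

On paper, the fluoro member's reaction forwards and the chloro member's backwards add up to an exchange, whose energy is the fluoro member's reaction energy less the chloro member's.

From the gas phase to the conductor-like model of toluene, -1.2 kcal/mol is the shift of the chloro member's reaction energy and -1.1 kcal/mol that of the fluoro member's; the difference was -6.6 kcal/mol and becomes -6.5 kcal/mol: a change of 0.1 kcal/mol.

For 45 pairs from 58 reactions of the class, one reaction energy shifts by 0.8 kcal/mol and a pair's difference by 0.3 kcal/mol (median sizes); in eight pairs out of ten the difference changes by 0.4 kcal/mol at most; for the 39 pairs that can be ranked in the gas phase, the ranking in the conductor-like model of toluene is the same in 39, reversed in none and too close to call in none; this pair was itself counted.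

If the pair is a new one of this class, take the difference in the conductor-like model of toluene to be its value in the gas phase: within 0.4 kcal/mol of that value eight times out of ten; the ranking is kept in 39 of 39 ranked pairs; the 0.3 kcal/mol of a difference compares with 0.8 kcal/mol for a reaction energy on its own: at least double; the accuracy of the continuum model is not what these counts test.

This pair: a change of 0.1 kcal/mol in the difference, within the 0.4 kcal/mol that covers eight pairs in ten; in the gas phase as in the conductor-like model of toluene, the lower reaction energy belongs to the fluoro member.

How often such an estimate holds was counted on some computed cases of the class; for further cases it may hold less often.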